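We start with two members side by side on the board: the ethoxy member, `CC(C)O[C:4](=[O:6])[CH:3]=[C:9]=[O:5].CCO[C:1]#[CH:10]>>CCO[c:1]1[o:6][c:4](OC(C)C)[cH:3][c:9](=[O:5])[cH:10]1`, and the chloro member, `CC(C)O[C:4](=[O:6])[CH:3]=[C:9]=[O:5].Cl[C:1]#[CH:10]>>CC(C)O[c:4]1[o:6][c:1](Cl)[cH:10][c:9](=[O:5])[cH:3]1`. The left-hand partner is the same in both, `CC(C)OC(=O)C=C=O`, and it stays the same in all four members. What changes is the alkyne: the two reactions above carry `C#COCC` and `C#CCl`, and the other two members of the series bring `C#CC` for methyl and `C#COC` for methoxy.

Let us read the shared change off the drawing. The ketene unit runs from C3 through C9 to O5, and beside it stands the ester group, with C4 bearing the carbonyl oxygen O6 and the isopropoxy group. The alkyne offers C1, which carries the varied group, and C10, which carries a hydrogen. In every member two bonds form: O6-C1 and C9-C10. Each product as drawn holds a six-membered ring with one oxygen atom in it. Walking round that ring from O6, we pass C1, C10, C9, C3 and C4 and return to O6. O5 stays on C9 as a carbonyl oxygen outside the ring, and the isopropoxy group stays on C4.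

The varied group sits directly on a reacting atom: C1, the carbon that takes up the new bond to O6. The atom of attachment sorts the members. The ethoxy and methoxy members join C1 through an oxygen atom, the methyl member through a carbon atom, and the chloro member through a chlorine atom.

Two questions go on the board. How high is the climb to the transition state in each member? Which other quantity changes from member to member along with that climb?

For the energies we agree on one convention: unless something else is named, an energy here is an electronic energy at ωB97M-V/def2-TZVP on geometries from B3LYP-D3(BJ)/def2-SVP in the gas phase, and a barrier is counted from the separated molecules. In the calculation, in rising order of the barrier in electronic energy above the separated molecules at ωB97M-V/def2-TZVP//B3LYP-D3(BJ)/def2-SVP in the gas phase: the ethoxy member, 9.9 kcal/mol; the methoxy member, 11.3 kcal/mol; the methyl member, 22.6 kcal/mol; the chloro member, 25.2 kcal/mol. Beside that list goes the computed span, a range of 15.3 kcal/mol between the lowest and the highest value of the barrier in electronic energy above the separated molecules at ωB97M-V/def2-TZVP//B3LYP-D3(BJ)/def2-SVP in the gas phase in the series. A second span belongs next to it, a range of 14.2 kcal/mol between the lowest and the highest value of the barrier in electronic energy above the separated molecules at B3LYP-D3(BJ)/def2-SVP in the gas phase in the series.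

Now the reaction energies of the four members. As computed, in rising order of the reaction energy in electronic energy between the separate, relaxed molecules of the two sides at ωB97M-V/def2-TZVP//B3LYP-D3(BJ)/def2-SVP in the gas phase: the methoxy member, -55.7 kcal/mol; the ethoxy member, -54.4 kcal/mol; the chloro member, -48.1 kcal/mol; the methyl member, -44.2 kcal/mol. Does the reaction energy go along with the barrier here?

Among the four members, in four of the six pairs that differ in both, the lower barrier in electronic energy above the separated molecules at ωB97M-V/def2-TZVP//B3LYP-D3(BJ)/def2-SVP in the gas phase goes with the lower reaction energy between the separate, relaxed molecules of the two sides, in the other two with the higher: the two do not go one way together.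

Our next quantity is the length of each new bond at the transition state. For O6-C1, in the optimised structures, in rising order of the length of O6-C1 at the transition state: the chloro member, 2.26 Å; the methyl member, 2.35 Å; the methoxy member, 2.69 Å; the ethoxy member, 2.74 Å. Does the O6-C1 distance go along with the barrier?

Among the four members, the O6-C1 distance at the transition state shrinks as the barrier in electronic energy above the separated molecules at ωB97M-V/def2-TZVP//B3LYP-D3(BJ)/def2-SVP in the gas phase rises.

The other new bond joins C9 to C10. For C9-C10, in the same structures, in rising order of the length of C9-C10 at the transition state: the methyl member, 1.93 Å; the chloro member, 2.03 Å, and the methoxy member, 2.03 Å, about the same; the ethoxy member, 2.08 Å. And the C9-C10 distance?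

Among the four members, in four of the five pairs that differ in both, the lower barrier in electronic energy above the separated molecules at ωB97M-V/def2-TZVP//B3LYP-D3(BJ)/def2-SVP in the gas phase goes with the longer C9-C10 distance at the transition state, in the other one with the shorter; in one further pair the barrier differs though that distance does not.

A new quantity comes next. By bond order is meant the Wiberg bond order in the IAO basis, at B3LYP-D3(BJ)/def2-SVP. Which of the two new bonds has come further at the transition state? In the calculation, in rising order of the share of its change in bond order that O6-C1 has made at the transition state: the ethoxy member, 1%, and the methoxy member, 2%, about the same; the methyl member, 11%, and the chloro member, 14%, about the same. On C9-C10, C9-C10 stands at 29% of its change in bond order at the transition state of the ethoxy member, and C9-C10 stands at 33% of its change in bond order at the transition state of the methoxy member. The methyl and chloro members complete the list: C9-C10 stands at 41% of its change in bond order at the transition state of the methyl member, and C9-C10 stands at 35% of its change in bond order at the transition state of the chloro member. Back at the two members we drew at the start, at the transition state of the ethoxy member, O6-C1 is less advanced than C9-C10, and at the transition state of the chloro member, O6-C1 is less advanced than C9-C10. Where on the path do these saddle points stand? The transition state is early in all four members.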